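Which groups sit on or next to the reacting atoms in `CC(=O)[N:9]=[S@:7](c1ccccc1)[CH2:5][C:4](C(F)F)=[CH2:3]>>CC(=O)[N:9]([CH2:3][C:4](C(F)F)=[CH2:5])[S:7]c1ccccc1`? The step drawn here, read from left to right, is a [2,3] rearrangement of an allyl sulfilimine to an N-allyl sulfenamide.

The left side is the sulfilimine `[CH2:3]=[C:4]([CH2:5][S@:7](=[N:9]C(C)=O)c1ccccc1)C(F)F`. Sulfur S7 carries a phenyl ring and is drawn with a defined configuration; it is singly bonded to the methylene carbon C5 and doubly bonded to N9. N9 bears an acetyl group. Next to C5 stands C4, which carries a difluoromethyl group and a double bond to the terminal methylene carbon C3.

What stands on the right side? The sulfenamide `[CH2:5]=[C:4]([CH2:3][N:9]([S:7]c1ccccc1)C(C)=O)C(F)F`, an isomer of the molecule on the left. Here N9 holds the acetyl group, S7 and C3 by three single bonds.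

Which bonds are new and which are gone? C3-N9 forms, joining the terminal alkene carbon to the nitrogen. C5-S7 breaks, and this takes the carbon chain off the sulfur.

Where does the carbon-carbon double bond end up? C3-C4 drops to a single bond and C4-C5 rises to a double bond. C5 is the terminal methylene carbon on the right, and C3 is the methylene carbon attached to N9.

What becomes of the link between sulfur and nitrogen? It is drawn double on the left and single on the right. S7 has two bonds on the right, and the configuration drawn on the left has no counterpart there.

In this class one molecule becomes another; everything here is at B3LYP-D3(BJ)/def2-SVP in the gas phase, the geometries and harmonic frequencies too; for both reaction energies the reactant side's energy is taken off the product side's: a difference between the reactant and the product, each at its lowest located minimum. In electronic energy the reaction energy is -31.5 kcal/mol, with zero-point energy -30.1 kcal/mol: this step's correction comes to +1.4 kcal/mol. Zero-point energy is what vibrations hold even at absolute zero, and the correction is its change from the reactant side to the product side; no molecule is gained or lost here, so the correction reflects stiffer or softer vibrations, not more or fewer of them. Class aside, over 17,607 computed steps in which one molecule becomes another, none larger than 26 non-hydrogen atoms, the median correction is 0.0 kcal/mol, four in five from -0.9 kcal/mol to +1.9 kcal/mol; where no class is known, the rule by the count of molecules adds nothing to the electronic reaction energy; keep a margin of 1.9 kcal/mol. Narrowed to this class (70 counted steps) the median correction is +1.1 kcal/mol and four in five fall between +0.6 kcal/mol and +1.3 kcal/mol; this step's own correction lies over that range. The class's rule gives a further step's reaction energy with zero-point energy as its electronic reaction energy plus 1.1 kcal/mol, and its margin is 0.5 kcal/mol, and at least four in five of the counted corrections lie that near the median; a margin here is on the correction alone, not on the reaction energy's own accuracy. This step by the count of molecules: -31.5 kcal/mol unchanged, against -30.1 kcal/mol from the calculation, a gap of 1.4 kcal/mol, inside the count's margin of 1.9 kcal/mol. By the class's rule the estimate is -31.5 kcal/mol plus 1.1 kcal/mol, or -30.4 kcal/mol: a gap of 0.3 kcal/mol to the computed -30.1 kcal/mol, inside that rule's margin of 0.5 kcal/mol; the nearer estimate is the class's; a step beyond the end of the class's range that lies nearer the median can still lie inside the class's margin, which is that range's longer side. A basis as small as def2-SVP describes oxidised sulfur poorly. This step's electronic reaction energy is better taken from ωB97M-V/def2-TZVP, which on the same geometries gives -24.2 kcal/mol.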